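I start with what is drawn. The diene is `C/[CH:2]=[CH:7]/[CH:1]=[CH2:9]`. C2 carries a methyl group, C9 is a plain methylene end, and C7 and C1 sit between them. The partner is `N#C/[CH:4]=[CH:6]/C#N`. C4 and C6 are joined by a double bond, and each carries one cyano group, on opposite sides of that bond.

Now the bonds. C9-C4 forms. C2-C6 forms. C9-C1 drops to a single bond, and C7-C2 drops to a single bond. C1-C7 rises to a double bond. C4-C6 drops to a single bond. The product is a cyclohexene. I commit to that.

Where is the fork? Both paths make the very same bonds. They differ only in the product's stereocentres. Path 2 ends in `C[C@H:2]1[CH:7]=[CH:1][CH2:9][C@H:4](C#N)[C@H:6]1C#N`. Path 1 ends in `C[C@H:2]1[CH:7]=[CH:1][CH2:9][C@@H:4](C#N)[C@@H:6]1C#N`. The descriptor at C2 is written the same way in both, and those at C4 and C6 are both switched. The two cyano groups keep their mutual arrangement, and what changes is how they stand relative to the methyl group on C2.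

What would one say from the structures alone? The forecaster reasoned that path 2 puts the methyl group and the cyano group on C6 on the same side of the ring. It thought that this cyano group would then lie close to the part of the diene that is still developing and could draw extra stabilisation from it. It also argued that path 1 would bring a mild contact between the cyano group on C6 and the methyl group. The forecaster expected that path 2 would have the lower barrier.

For the energies I fix the convention: the level is ωB97M-V/def2-TZVP//B3LYP-D3(BJ)/def2-SVP in the gas phase and the energies are given in electronic energy, unless something else is named; a barrier is counted from the separated molecules. On the barriers, the blind forecast that path 2 would have the lower barrier does not hold: the barrier in electronic energy above the separated molecules at ωB97M-V/def2-TZVP//B3LYP-D3(BJ)/def2-SVP in the gas phase on path 1, 14.6 kcal/mol, and that on path 2, 14.8 kcal/mol, are about the same.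

I want the gap stated on its own. In the calculation, the barrier in electronic energy above the separated molecules at ωB97M-V/def2-TZVP//B3LYP-D3(BJ)/def2-SVP in the gas phase of path 2 and that of path 1 lie 0.2 kcal/mol apart, which counts as about the same.

Now I follow each path to its saddle point. In both, the reacting atoms form a ring of six atoms. I take path 2 and look at the two new bonds. The optimised structure shows C9-C4 at 2.24 Å and C2-C6 at 2.28 Å at the transition state of path 2. Then path 1. Its saddle point has C9-C4 at 2.16 Å and C2-C6 at 2.36 Å at the transition state of path 1.

I set the paths side by side, one bond at a time. For the bond at the methylene end, C9-C4 at the transition state of path 2, 2.24 Å, is longer than that bond at the transition state of path 1, 2.16 Å. For the bond at the methyl-bearing carbon, C2-C6 at the transition state of path 1, 2.36 Å, is longer than that bond at the transition state of path 2, 2.28 Å.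

How far have the bonds come? I need a measure for that: bond orders are Wiberg bond orders in the IAO basis, at B3LYP-D3(BJ)/def2-SVP. Within path 2, at the transition state of path 2, C9-C4 and C2-C6 are about equally far along. Averaged over the two new bonds, the mean share of their change in bond order that the two forming bonds have made at the transition state of path 1, 35%, and that at the transition state of path 2, 35%, are about the same. On where the saddle points lie along the way, the transition state is early in both paths.

How evenly do all the changing bonds move? Here the paths can be told apart: the synchronicity at the transition state of path 1, 0.87, is smaller than that at the transition state of path 2, 0.95.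

What about the product side? For the two cyclohexenes, the reaction energy in electronic energy between the separate, relaxed molecules of the two sides at ωB97M-V/def2-TZVP//B3LYP-D3(BJ)/def2-SVP in the gas phase on path 2, -48.3 kcal/mol, is lower than that on path 1, -47.2 kcal/mol.

One check remains, the geometry's own level. There, the barrier in electronic energy above the separated molecules at B3LYP-D3(BJ)/def2-SVP in the gas phase on path 1, 9.2 kcal/mol, and that on path 2, 9.5 kcal/mol, are about the same.

I go back to the fork and close it: path 1 and path 2 lie too close to name a winner.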